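`C=CC[N+:2](=[CH2:4])[O-:7].CS[C:6]#[CH:9]`

Let us put the bonds on the board. C4-C9 forms and O7-C6 forms. Those are the two new bonds, and they join `C=CC[N+:2](=[CH2:4])[O-:7]` to `CS[C:6]#[CH:9]` to give `C=CC[N:2]1[CH2:4][CH:9]=[C:6](SC)[O:7]1`.

What do the drawings tell us? In the three-atom partner, N2 carries the formal positive charge and O7 the formal negative one. N2 is doubly bonded to the methylene carbon C4 and also holds the allyl group, whose own double bond stays as drawn on both sides of the arrow. In the alkyne, C6 bears the methylthio group and C9 bears a hydrogen. The methylene carbon goes to the hydrogen-bearing carbon, and the oxygen goes to the sulfur-bearing carbon. C4-N2 drops to a single bond. The triple bond C9-C6 is drawn as a double bond in the product. The product is a five-membered ring with N2 and O7 as neighbours, and both formal charges are gone.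

We leave three questions open on the board. How high is the climb? Where on the path does the top lie? Do the two new bonds close in step, or one after the other?

We need conventions for that: what follows is electronic energy at B3LYP-D3(BJ)/def2-SVP in the gas phase wherever nothing else is named, with each barrier counted from the complex of the two partners. One further convention goes on the board: bond orders are Wiberg bond orders in the IAO basis.

Now we walk along the path from the reactant end. We stop on the way up and look at the two gaps, the one between the carbons and the one between oxygen and carbon. How close are the ends, and how much bonding is there across each gap? In the calculation, at 26% of the stretch of the path in which the bonds change the electronic energy at B3LYP-D3(BJ)/def2-SVP in the gas phase is 12.2 kcal/mol above the complex of the two partners, with C4-C9 at 2.27 Å (bond order 0.22), O7-C6 at 2.42 Å (0.15).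

Where is the top from here? According to the computed path, the transition state comes at 35% of the stretch of the path in which the bonds change. For the height of that top we find a barrier in electronic energy above the complex of the two partners at B3LYP-D3(BJ)/def2-SVP in the gas phase that comes to 13.4 kcal/mol. A second functional on the same geometry yields a barrier in electronic energy above the complex of the two partners at ωB97M-V/def2-TZVP//B3LYP-D3(BJ)/def2-SVP in the gas phase that comes to 16.9 kcal/mol.

Next, the question of sequence. We follow each new bond separately over the whole stretch and ask where it passes its midpoint. For the carbon-carbon bond, C4-C9 is half changed at 43% of the stretch of the path in which the bonds change. For the other, O7-C6 is half changed at 61% of that stretch. As for the order, along the path O7-C6 lags behind C4-C9.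

What remains is the product end. There we look at the same two distances once again, now as ring bonds, and at where the energy has gone: at 98% of the stretch of the path in which the bonds change the electronic energy at B3LYP-D3(BJ)/def2-SVP in the gas phase is 33.9 kcal/mol below the complex of the two partners, with C4-C9 at 1.53 Å (bond order 0.99), O7-C6 at 1.50 Å (0.94).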